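How close can a forecast made from the drawing alone come to the barrier and the transition state of this step?

Let us begin with what the forecaster could see, and what it could not. It had the structures in front of it and the list of bonds that change, and it had no number from the calculation. So start in the same place, with the step as drawn: `C[C:3]1=[C:2](c2ccc(F)cc2)[CH2:5][N:8]=[N:1][CH2:9]1>>C[C:3]([C:2](c1ccc(F)cc1)=[CH2:5])=[CH2:9].[N:8]#[N:1]`.

Read the left side atom by atom. The ring has six members: C2, C3, C9, N1, N8 and C5. C2 and C3 are joined by a double bond, and N1 and N8 by another. C2 carries an aryl ring with a fluorine on it, and C3 carries a methyl group. C5 links C2 to N8, while C9 links C3 to N1, and both of these are methylene carbons. On the right side the ring is gone. C5-N8 and C9-N1 break, so two molecules separate: dinitrogen and an open chain of four carbons with a methylene at each end. C5-C2 and C3-C9 each rise to a double bond, C2-C3 drops to a single bond, and N1-N8 becomes the triple bond of dinitrogen.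

The step drawn here, read from left to right, is a retro-Diels-Alder loss of dinitrogen from a 3,6-dihydropyridazine to a diene.

What can be reasoned from that drawing? The forecaster reasoned that two sigma bonds would still have to stretch on the way to the saddle point. It thought that the aryl group on C2 and the methyl group on C3 would help somewhat by steadying the developing diene. It judged the fluorine too remote to do much. The forecaster concluded with one figure for the free-energy barrier.

Then came the shape of the saddle point. The forecaster argued that the step would be strongly downhill. It inferred that the transition state should therefore come early. The carbon-nitrogen bonds should then be only moderately stretched. The two of them should be close to equal in extension. It expected C5-N8 to be the more extended one, since loosening that bond would place allylic character next to the aryl-bearing carbon. The forecaster concluded with a length for each bond.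

Now take these questions one at a time, starting with the energy. For everything that comes, barriers are counted from the minimum at the reactant end of the path; unless something else is named they are given in free energy (harmonic, 1 M), in the gas phase, at B3LYP-D3(BJ)/def2-TZVP//B3LYP-D3(BJ)/def2-SVP. The path has a single stage. The climb from the ring to the saddle point comes out as a barrier of 8.1 kcal/mol in free energy (harmonic, 1 M) above the minimum at the reactant end of the path at B3LYP-D3(BJ)/def2-TZVP//B3LYP-D3(BJ)/def2-SVP in the gas phase. The blind forecast of 31.0 kcal/mol for the barrier in free energy (harmonic, 1 M) above the minimum at the reactant end of the path at B3LYP-D3(BJ)/def2-TZVP//B3LYP-D3(BJ)/def2-SVP in the gas phase was 22.9 kcal/mol too high. Beyond the saddle point the path ends at the diene and dinitrogen, with a reaction energy of -44.6 kcal/mol in free energy (harmonic, 1 M) between the minima at the two ends of the path at B3LYP-D3(BJ)/def2-TZVP//B3LYP-D3(BJ)/def2-SVP in the gas phase.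

Stay with the two breaking bonds now, and take the one at the methylene next to the aryl-bearing carbon. The ring has a C5-N8 distance of 1.50 Å at the reactant end of the path, and the saddle point has a C5-N8 distance of 1.80 Å at the transition state. The forecast of 2.15 Å for C5-N8 was 0.35 Å too long. The next bond to ask about is C9-N1, on the other side of the ring. The same two points of the path give a C9-N1 distance of 1.50 Å at the reactant end of the path and a C9-N1 distance of 1.89 Å at the transition state. The forecast of 2.08 Å for C9-N1 was 0.19 Å too long. C5-N8 at the transition state, 1.80 Å, is shorter than C9-N1, 1.89 Å. The forecast that C5-N8 would be the more extended bond does not hold.

Lengths are one view of the saddle point, and the electrons give another. By bond order is meant the Wiberg bond order in the IAO basis, by charge the IAO charge, at B3LYP-D3(BJ)/def2-SVP. Look at the atoms of the breaking bonds. The calculation places -0.19 e on C5 at the reactant end of the path and -0.21 e on C5 at the transition state. The nitrogen bound to that carbon carries -0.10 e on N8 at the reactant end of the path and -0.07 e on N8 at the transition state. Across the ring there are -0.19 e on C9 at the reactant end of the path and -0.23 e on C9 at the transition state. Its nitrogen neighbour has -0.10 e on N1 at the reactant end of the path and -0.07 e on N1 at the transition state.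

Now the bonds themselves. The saddle point has C5-N8 with a bond order of 0.60 and C9-N1 with a bond order of 0.55. Along the carbon chain stand C5-C2 with a bond order of 1.26, C3-C9 with a bond order of 1.30 and C2-C3 with a bond order of 1.47. Between the two nitrogens stands N1-N8 with a bond order of 2.36. C5-N8 stands at 38% of its change in bond order, and C9-N1 stands at 43% of its change in bond order. On average the two breaking bonds stand at 40% of their change in bond order. As for the position of the saddle point along the path, the blind forecast that the transition state would be early does not hold: the saddle point is central.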